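The step to be worked out is `C/N=[CH:7]\[CH2:8]/[C:4](N)=[CH:1]\O>>C/N=[CH:7]/[CH:1](O)[C:4](N)=[CH2:8]`. How high is the barrier, and how long are C8-C7 and C1-C7 at the transition state? On the convention of the answer: barriers are counted from the reactant as the data set optimised it on its own; unless something else is named they are given in electronic energy, in the gas phase, at B3LYP-D3/TZVP. The RGD1 data set reports no path followed from this saddle point at a DFT level; it assigned the saddle point to this reaction with a trained classifier; the energies, at B3LYP-D3/TZVP, are the set's own, and the bond orders and charges are ours, at B3LYP-D3(BJ)/def2-SVP on the set's geometries. The data set lists this step in the opposite direction: the side told here as the reactant is the one that it lists as the product, and the barrier told here is counted from the data set's own energies of the saddle point and of that side.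

Which bonds change? In the reactant C7, the imine carbon, is bonded to the methylene carbon C8. C8 is bonded to C4, which bears the amino group, and C4 is doubly bonded to C1, which bears the hydroxy group. In the product C7 is bonded to C1, and the double bond lies between C4 and C8. So C8-C7 breaks and C1-C7 forms. C4-C1 drops to a single bond, and C8-C4 rises to a double bond. The imine carbon has changed its place on a unit of three carbon atoms.

What kind of transition state does that ask for? The reacting atoms C7, C8, C4 and C1 form a ring of four atoms at the saddle point, with C7 between its old partner and its new one.

What would one expect for the barrier from the structures alone? The forecaster reasoned that a shift of this kind is intrinsically difficult. It pictured the saddle point as a pair of charges. The amino and hydroxy groups were expected to steady positive charge on the unit of three carbon atoms, and the imine fragment was expected to take up the negative charge, shared between C7 and its nitrogen. The forecaster thought that the missing solvent would keep the separation of charge costly, but that the closeness of the two parts would make it bearable. The barrier should therefore come out below that of an unsubstituted shift.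

For this case the calculation gives a barrier of 64.3 kcal/mol in electronic energy at B3LYP-D3/TZVP in the gas phase (above the reactant as the data set optimised it on its own). On the barrier: the blind forecast of 33.0 kcal/mol for the barrier in electronic energy at B3LYP-D3/TZVP in the gas phase (above the reactant as the data set optimised it on its own) lies 31.3 kcal/mol under the calculated value.

How does the charge lie at the saddle point? On what the words mean: charges are IAO charges and bond orders are Wiberg bond orders in the IAO basis, at B3LYP-D3(BJ)/def2-SVP on the data set's geometries. The calculation gives C7 with a charge of 0.05 e at the transition state, C1 with a charge of -0.03 e and C8 with a charge of -0.40 e. For these atoms the forecaster's guess about the charges does not hold: C7 is not negative, and neither C1 nor C8 is positive.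

How long are the two partial bonds? The forecaster reasoned that a saddle point with separated charges should have two long partial bonds. It expected C1-C7 to be slightly the longer one, since C1 carries the hydroxy group and it thought that the product side is reached late.

The calculated geometry shows lengths of 2.11 Å for C8-C7 and 2.10 Å for C1-C7 at the transition state. On the breaking bond: the forecast of 2.20 Å for C8-C7 is 0.09 Å longer than the calculated value and counts as a hit. On the forming bond: the forecast of 2.25 Å for C1-C7 is 0.15 Å longer than the calculated value and counts as a hit.

How far has each bond come in bond order? The two bonds to C7 show a C8-C7 bond order of 0.46 and a C1-C7 bond order of 0.42. As shares of the change: C8-C7 stands at 54% of its change in bond order, and C1-C7 stands at 42% of its change in bond order. The two bonds within the unit of three carbon atoms show a C4-C1 bond order of 1.24 and a C8-C4 bond order of 1.25. On the position of the saddle point: this is a central transition state.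

Where does the product stand in energy? The calculation gives a reaction energy of -8.4 kcal/mol in electronic energy at B3LYP-D3/TZVP in the gas phase (between the molecules of the two sides, each as the data set optimised it on its own). For the way back it gives a reverse barrier in electronic energy at B3LYP-D3/TZVP in the gas phase (above the product as the data set optimised it on its own) that comes to 72.8 kcal/mol.

The answer: a barrier of 64.3 kcal/mol in electronic energy at B3LYP-D3/TZVP in the gas phase (above the reactant as the data set optimised it on its own); C8-C7 at 2.11 Å and C1-C7 at 2.10 Å at the transition state.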